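The forecaster looked at `[CH2:3]([Br:9])CCC[N:6](Cc1cnccc1)[C@H]1C[C@@H](O)[C@H](O)[C@@H](O)[C@H]1O>>[C@H]1(O)[C@@H]([N+:6]2(Cc3cnccc3)[CH2:3]CCC2)C[C@H]([C@@H]([C@H]1O)O)O.[Br-:9]` and reasoned that a neutral molecule would become a separated cation and anion. The change drawn is a displacement of bromide by an amine of the same chain, which closes a ring. What would that separation of charge cost? The forecaster judged it costly, with nothing nearby to ease the developing charges. What might pay some of that bill? Bromide should be a good, polarizable leaving group, and the tertiary amine was thought to be a good donor. The forecaster argued that the alkyl groups on N6 would help to carry the positive charge. It also reasoned that the ring closure itself should cost little. Neighbouring hydroxyl groups might reach the departing bromide and ease the charge on it. What might work against all this? The forecaster expected the ring carbon and the pyridylmethyl group on N6 to oppose the approach to C3, and it assumed a backside angle bent away from linear. The forecaster weighed these effects and guessed one figure for the barrier. For the geometry, C3-Br9 should be strongly stretched at the transition state. N6-C3 should be fairly short there, though kept a bit long by those neighbours and the bent approach.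

Three things now have to be settled: one height and two lengths. Behind the energies and structures stands a neural network potential, OrbMol v2. For all that follows, gas-phase electronic energy is meant, measured from the minimum at the start of the path, where nothing else is named. What does the whole step cost in energy? The closure comes with a 0.8 kcal/mol reaction energy, from the first minimum to the last, where the products remain together as an ion pair. And how high is the saddle point? The computation returns a 27.9 kcal/mol barrier. The blind forecast of 22.0 kcal/mol for the barrier was 5.9 kcal/mol too low. The path started from a single initial conformer.

What does the structure at that saddle point look like? One measure has to be defined before it can answer: GFN2-xTB yielded the Wiberg bond orders. The computed structure shows an N6-C3 bond order of 0.28 at the saddle point and a C3-Br9 bond order of 0.60. Those are bond orders, and the guesses were lengths, so the lengths have to be asked for separately. N6-C3 forms and C3-Br9 breaks, which gives each bond its own point of reference in the drawn structures. For the breaking bond, the reference lies in the reactant, with C3-Br9 at 1.96 Å in the path's first minimum. Now the saddle point itself, which shows C3-Br9 of length 2.42 Å in the transition state. The guess of 2.60 Å for C3-Br9 proved 0.18 Å too long. For the forming bond, the reference lies in the product, with an N6-C3 distance of 1.53 Å at the product end of the path. What remains is the computed saddle point, with N6-C3 of length 2.12 Å at the saddle. The forecast of 2.05 Å for N6-C3 proved 0.07 Å too short. The potential imitates ωB97M-V in def2-TZVPD. The uphill reaction energy belongs to the gas phase. A polar solvent stabilises the ammonium and bromide ions, and there such a ring closure runs downhill.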